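`N#CC[C:2]#[N+:9][S-:7].CS(=O)(=O)/[N:4]=[CH:5]/C`

Two bonds have to be made, C2-N4 and S7-C5, in this reaction: `N#CC[C:2]#[N+:9][S-:7].CS(=O)(=O)/[N:4]=[CH:5]/C>>CS(=O)(=O)[N:4]1[C:2](CC#N)=[N:9][S:7][C@@H:5]1C`. No two atoms bonded on the left come apart. What has to give sits in the multiple bonds: C2-N9 is drawn triple on the left and double on the right, and N4-C5 drops to a single bond.

Look at the two partners one at a time. In the first, C2 carries the cyanomethyl group and a triple bond to N9, and N9 in turn carries S7, with a formal plus charge on N9 and a formal minus charge on S7. In the second, N4 carries the methanesulfonyl group and a double bond to C5, and C5 carries a methyl group and one hydrogen. The cyanomethyl and methanesulfonyl groups ride along, each still on its own atom on the right, C2 and N4. C5 keeps its methyl group too, and S7 ends up bonded to N9 and C5. The product `C[C@H]1SN=C(CC#N)N1S(C)(=O)=O` carries a five-membered ring.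

The step drawn here, read from left to right, is a 1,3-dipolar cycloaddition of a nitrile sulfide to an imine. The path runs in one stage.

To follow it, watch the two gaps that have to close, C2 to N4 and S7 to C5. Unless the sentence names something else, read every energy as electronic energy at B3LYP-D3(BJ)/def2-SVP in the gas phase and every barrier as measured from the complex of the two partners. Bond orders are Wiberg bond orders in the IAO basis and charges are IAO charges.

Start with C2-N4 and S7-C5. 1% into the stretch of the path in which the bonds change, the electronic energy at B3LYP-D3(BJ)/def2-SVP in the gas phase stands at 2.7 kcal/mol above the complex of the two partners; C2-N4 is 2.62 Å long (bond order 0.04), S7-C5 is 2.95 Å long (0.09).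

Where does the transition state lie? The transition state comes at 40% of the stretch of the path in which the bonds change. What do C2-N4 and S7-C5 look like at that point? 40% into the stretch of the path in which the bonds change, the electronic energy at B3LYP-D3(BJ)/def2-SVP in the gas phase stands at 7.8 kcal/mol above the complex of the two partners; C2-N4 is 2.10 Å long (bond order 0.29), S7-C5 is 2.62 Å long (0.32). How high does that point stand? The climb comes out as a 7.8 kcal/mol barrier above the complex of the two partners, in electronic energy at B3LYP-D3(BJ)/def2-SVP in the gas phase. Next to it stands a 10.6 kcal/mol barrier above the complex of the two partners, in electronic energy at ωB97M-V/def2-TZVP//B3LYP-D3(BJ)/def2-SVP in the gas phase. How far along the way is the transition state? Early or late is judged here by the bond orders: on average the two forming bonds have come 30% of their way at the transition state (early under 40%, late over 60%), which makes it early; the place on the way, in per cent of the stretch, is a second measure.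

Now look again at C2-N4 and S7-C5, the two new bonds. 100% into the stretch of the path in which the bonds change, the electronic energy at B3LYP-D3(BJ)/def2-SVP in the gas phase stands at 26.5 kcal/mol below the complex of the two partners; C2-N4 is 1.45 Å long (bond order 1.01), S7-C5 is 1.98 Å long (0.89). The path goes on beyond the point at 100% of that stretch: the energy there is still 4.9 kcal/mol above the minimum at the product end of the path. The calculation gives a reaction energy of -31.4 kcal/mol between the minima at the two ends of the path, in electronic energy at B3LYP-D3(BJ)/def2-SVP in the gas phase.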